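Notes to self on the ring closure of `C/[C:6](N)=[CH:3]\[CH:8]=[CH:2]\O` to `C[C@@:6]1(N)[CH:3]=[CH:8][C@H:2]1O`. Start with what the drawing shows. The reacting atoms are a chain of four carbons, C6, C3, C8 and C2. C6 is one end of the chain and carries a methyl group and an amino group. C2 is the other end and carries a hydroxy group and one hydrogen. The two inner carbons, C3 and C8, carry only hydrogen. With labels the step is `C/[C:6](N)=[CH:3]\[CH:8]=[CH:2]\O>>C[C@:6]1(N)[C@H:2](O)[CH:8]=[CH:3]1`.

Bond bookkeeping from the drawn structures: C6-C2 forms, and that closes a ring of four atoms. C6-C3 drops to a single bond. C3-C8 rises to a double bond. C2-C8 drops to a single bond. Both ends of the chain become stereocentres in the product.

What would one expect with only the structures in hand? The forecaster reasoned that the open chain gives up its conjugation and has to pay for a small ring, so that the product should lie above the reactant. It thought the amino and hydroxy groups on the two ends should soften the barrier, but that they could not remove the cost of twisting both ends out of conjugation. The barrier was therefore expected to be high. The forecaster argued that the new bond should be largely made at the saddle point, so the transition state should come late. It also pictured the turning of the ends and the making of the bond as going on in one motion, so that the path would show no intermediate.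

Now along the path. Conventions, said one time: unless something else is named, an energy here is an electronic energy at B3LYP-D3(BJ)/def2-SVP in the gas phase, and a barrier is counted from the minimum at the reactant end of the path; and bond orders are Wiberg bond orders in the IAO basis.

The thing to watch is the distance between the two ends of the chain. Near the start of the stretch, at 2% of the stretch of the path in which the bonds change the electronic energy at B3LYP-D3(BJ)/def2-SVP in the gas phase is 23.9 kcal/mol above the minimum at the reactant end of the path, with C6-C2 at 2.52 Å (bond order 0.11).

Next look at the same pair of atoms close to the top of the profile. There, at 49% of that stretch the energy is 35.5 kcal/mol, with C6-C2 at 2.13 Å (bond order 0.47).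

How high is the top itself? The calculation gives a 35.6 kcal/mol barrier in electronic energy above the minimum at the reactant end of the path at B3LYP-D3(BJ)/def2-SVP in the gas phase. On the same geometries the calculation gives a 35.0 kcal/mol barrier in electronic energy above the minimum at the reactant end of the path at ωB97M-V/def2-TZVP//B3LYP-D3(BJ)/def2-SVP in the gas phase.

On the height: the blind forecast of 38.0 kcal/mol for the barrier in electronic energy above the minimum at the reactant end of the path at B3LYP-D3(BJ)/def2-SVP in the gas phase was 2.4 kcal/mol too high.

Where along the bond changes does the saddle point sit? For the location, the transition state comes at 48% of the stretch of the path in which the bonds change. On the position: the blind forecast that the transition state would be late does not hold: judged by how far the bond changes have come, the transition state is central.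

On the shape of the path: the forecast that the path would run in one stage holds: the path has a single stage.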